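Which bonds have to be made and broken in `C/[CH:8]=[CH:1]/[CH2:6][B-:2](F)(F)[N+:3](C1OCCO1)=[CH2:9]>>C[C@@H:8]([CH2:9][N:3](C1OCCO1)[B:2](F)F)[CH:1]=[CH2:6]`? C8-C9 has to form, and C6-B2 breaks. The step drawn here, read from left to right, is a transfer of the allyl group from boron to the imine carbon within the adduct of an allylborane with an imine, over a ring of six, giving an aminoborane.

Start with the reactant. B2 carries the formal negative charge, and you find four partners on it: two fluorines, C6 and N3. N3 carries the formal positive charge; it has a double bond to C9, a methylene end, and a single bond to the carbon between the two oxygens of a five-membered ring. What does C6 hold? It is a methylene joined to C1, and C1 has a double bond to C8, drawn trans, with a methyl group on C8.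

Now the product. What becomes of those three carbons? C1-C6 rises to a double bond and C8-C1 drops to a single bond, which makes C6 a methylene end. C8 bears a hydrogen, the methyl group, C1 and C9, and it is drawn as a stereocentre. N3-C9 drops to a single bond. Where are the formal charges? You find none in the product, and B2 has three partners: two fluorines and N3.

One level serves throughout, B3LYP-D3(BJ)/def2-SVP, and the energies are electronic; as its zero a barrier has the reactant at its lowest located minimum; no structure was relaxed in a solvent model: each such model acts on the gas-phase geometries as they are. This step's barrier stands at 3.9 kcal/mol in the gas phase and at 4.8 kcal/mol in a conductor-like polarizable continuum model of acetonitrile: a change of +0.9 kcal/mol. Looking at all 81 counted steps of this class, the same change of medium shifts the barrier by +2.1 kcal/mol in the median, and by +0.9 kcal/mol to +3.2 kcal/mol in eight of ten; this step, itself counted, lies at the lower edge of that span. Turning to a further step of this class, the class's rule gives that step's barrier in the conductor-like model of acetonitrile as the one in the gas phase plus 2.1 kcal/mol, the margin being 1.2 kcal/mol, the farthest that the span runs from its median; the margin speaks of the shift alone and leaves open whether the continuum model is right; the margin of this class is larger than half of its median shift (1.2 kcal/mol against 2.1 kcal/mol): in eight of ten counted steps the barrier shifts the same way, by +0.9 kcal/mol at one end and +3.2 kcal/mol at the other. Taking this step as the case, 3.9 kcal/mol plus 2.1 kcal/mol is 6.0 kcal/mol, and the calculation in the conductor-like model of acetonitrile has 4.8 kcal/mol, so that 1.2 kcal/mol lies between the two, inside the margin; the barrier in the gas phase, left as it is, lies 0.9 kcal/mol from the value computed in the conductor-like model of acetonitrile: nearer than the rule's estimate.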